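`C[C:3]([CH3:7])=[C:5](C)[CH-:1][N+:10]#[C:8]C#N>>C[C:3](=[CH2:7])/[C:5](C)=[CH:1]\[N:10]=[CH:8]\C#N`

`C[C:3]([CH3:7])=[C:5](C)[CH-:1][N+:10]#[C:8]c1ccc(Cl)cc1>>C[C:3](=[CH2:7])/[C:5](C)=[CH:1]\[N:10]=[CH:8]\c1ccc(Cl)cc1`

The two reactions drawn here belong to one class: read from left to right, each is a [1,6] shift of hydrogen from a methyl group, cis to the dipole on the far carbon of the vinyl group, to the nitrile carbon of a C-vinyl nitrile ylide, giving a 2-azatriene.

The cyano member and the 4-chlorophenyl member differ in one spot, the group on C8: a cyano group in the cyano member, a 4-chlorophenyl group in the 4-chlorophenyl member. The rest of the two reactants is drawn alike. Each is a nitrile ylide: C8 is triple-bonded to N10, which carries the positive charge, and N10 is bonded to C1, which carries the negative charge and one hydrogen. C1 is bonded to C5, and C5 and C3 share a double bond. C5 has one methyl group. C3 has two, one unlabelled and the other C7, which holds H7.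

Bonds as drawn, alike for both members: one forms, H7-C8, and one breaks, H7-C7. Along the chain, C7-C3 rises to a double bond, C3-C5 drops to a single bond and C5-C1 rises to a double bond. The triple bond at C8 is drawn as a double bond to N10 in the product, and both formal charges are gone.

Worth noting for later: the changed group sits directly on C8, an atom that gains a bond, the one to H7. Each product is a neutral chain C7, C3, C5, C1, N10, C8 with three double bonds, a methylene end at C7, and at the other end C8 bearing the former H7 and the group of its member.

Either member's barrier starts from the reactant at its lowest located minimum; both kinds of energy are computed on one set of geometries, optimised at B3LYP-D3(BJ)/def2-SVP, with the harmonic frequencies from there; the barriers are given at B3LYP-D3(BJ)/def2-SVP, in the gas phase, all of them; no lower barrier is named where the two lie within 1.0 kcal/mol; for the free energies every molecule counts as an ideal gas at 1 atm and 298.15 K.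

The cyano member's barrier stands at 13.9 kcal/mol and the 4-chlorophenyl member's at 11.5 kcal/mol in electronic energy; between the two lies a gap of 2.4 kcal/mol, the 4-chlorophenyl member being the lower.

In free energy one finds a barrier of 13.5 kcal/mol for the cyano member and of 11.8 kcal/mol for the 4-chlorophenyl member; the 4-chlorophenyl member's is the lower by 1.7 kcal/mol.

Between electronic energy and free energy the two barriers move by -0.4 kcal/mol (the cyano member) and +0.3 kcal/mol (the 4-chlorophenyl member); taken as the 4-chlorophenyl member's barrier less the cyano member's, the gap is -2.4 kcal/mol in electronic energy and -1.7 kcal/mol in free energy, a move of 0.7 kcal/mol.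

Across 123 counted pairs of 113 reactions in this class, the median size of a barrier's move is 0.7 kcal/mol, that of a gap's move 0.3 kcal/mol; 0.8 kcal/mol or less is the move of eight gaps in ten; where the gap is called in electronic energy, in 40 pairs, the order holds in free energy in 30, turns in none and is too close to call in 10; this pair is one of those counted.

Where a further pair of the class comes in, carry the gap over from electronic energy to free energy unchanged and allow 0.8 kcal/mol, which covers eight cases of ten; against a gap's 0.3 kcal/mol, a barrier's own median move is 0.7 kcal/mol: twice as much or more; these numbers leave aside how near the harmonic treatment comes to the truth.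

The gap of this pair moves by 0.7 kcal/mol, which lies within the 0.8 kcal/mol that covers eight cases of ten; and the order stands: the lower barrier is the 4-chlorophenyl member's in electronic energy and in free energy.

How often such an estimate holds was counted on some computed cases of the class; for further cases it may hold less often.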